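Across `C/[N+:6]([CH2-:5])=[CH:2]\C#N.C/[CH:4]=[CH:8]/C#N>>C[N:6]1[CH2:5][C@H:4](C)[C@@H:8](C#N)[C@H:2]1C#N`, two bonds have to be made, C2-C8 and C5-C4, and the double bonds C8-C4 and N6-C2 each drop to a single bond. The step drawn here, read from left to right, is a 1,3-dipolar cycloaddition of an azomethine ylide to an alkene. The azomethine ylide `[CH2-:5]/[N+:6](C)=[CH:2]/C#N` offers a chain of three reacting atoms, C5, N6 and C2. As drawn, N6 carries the formal positive charge, C5 carries the formal negative charge, and N6 is double-bonded to C2. The alkene `C/[CH:4]=[CH:8]/C#N` offers two reacting atoms, C4 and C8, joined by a double bond, and each of them has one hydrogen. The product `C[C@H:4]1[CH2:5][N:6](C)[C@H:2](C#N)[C@@H:8]1C#N` is a saturated five-membered ring of one nitrogen and four carbons, and it carries no formal charge. Read round the ring, the atoms run N6, C5, C4, C8, C2 and back to N6. Every atom of both reactants ends up in the product, and nothing is split off.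

The new bond C2-C8 links one end of the ylide to one end of the alkene. The new bond C5-C4 links the two remaining ends, so a ring closes. C5-N6 is drawn as a single bond on both sides of the arrow.

Four groups stand on the reacting atoms. N6, the middle atom of the ylide, bears a methyl group. C2 bears a cyano group and one hydrogen, while C5 is a methylene end with two hydrogens and no substituent. On the alkene, C4 bears a methyl group and C8 bears a cyano group. The bond C2-C8 therefore joins two carbons that each carry a cyano group, and the bond C5-C4 joins an unsubstituted methylene carbon to a carbon that carries a methyl group. In the product, the two cyano groups stand on the neighbouring ring atoms C2 and C8, and the methyl group on C4 stands next to the cyano group on C8. C2, C8 and C4 are the three stereocentres of the product as drawn, and C5 remains a methylene group. The saddle point of this step has the endo shape.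

A bond's progress is the share made of its change in Wiberg bond order from end to end of the path; the energies, electronic, in the gas phase, at B3LYP-D3(BJ)/def2-SVP, count from the complex of the two partners. This step's barrier is 4.6 kcal/mol and its reaction energy -39.2 kcal/mol. The saddle point has C2-C8 at 2.60 Å (bond order 0.18) and C5-C4 at 2.27 Å (bond order 0.32). The 258 steps of its class, computed alike, have a median of 27% for how far the two forming bonds have come at the saddle point, and eight of ten lie between 20% and 30%; here it is 25% on the mean: this step lies inside that span. These steps split at their median reaction energy, -43.0 kcal/mol: the more downhill half has its saddle points at a median of 26%, the other half at 27%: within a point of each other: in this class the two halves do not part; this step is of the less downhill half. Three classes, computed alike and ordered by their median reaction energies, each with that median and, behind it, the median of how far the bonds have come at its saddle points: this step's class, 258 steps: -43.0 kcal/mol, 27%; a 6 pi electrocyclic ring closure, 174 steps: -22.7 kcal/mol, 40%; a [2+2] cycloreversion of a beta-lactone to a ketene and a carbonyl compound, 143 steps: +25.4 kcal/mol, 62%. Within 7 points of the median of this step's class: there lie eight of ten or more of its steps, and so much a next step of the class has to allow for. For steps of this kind the more reliable ωB97M-V/def2-TZVP puts the reaction energy about 9 kcal/mol lower than B3LYP-D3(BJ)/def2-SVP does, which would make it about -48 kcal/mol for this step. At ωB97M-V/def2-TZVP the median reaction energy for this step's class would be about -52 kcal/mol in place of -43.0 kcal/mol.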